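`[CoH:5]<-1(<-[C-]#[O+])(<-[CH:4](=[CH2:1]1)Cn1/c(scc1-c1ccc(cc1)Cl)=N/N=C/c1ccsc1)(<-[P:3](C)(c1ccccc1)C)<-[C-:6]#[O+]`

A: Across this step the whole side arm stays untouched: a methylene on C4 leads to a five-membered ring of sulfur, nitrogen and carbon, which carries a chlorophenyl group and an azine arm ending in a thiophene ring.

B: The carbonyl with C6 and the phosphine with P3 also stay on Co5. The step, start to end: `[CoH:5]<-1(<-[C-]#[O+])(<-[CH:4](=[CH2:1]1)Cn1/c(scc1-c1ccc(cc1)Cl)=N/N=C/c1ccsc1)(<-[P:3](C)(c1ccccc1)C)<-[C-:6]#[O+]>>[Co:5](<-[C-:6]#[O+])(<-[P:3](c1ccccc1)(C)C)(<-[C-]#[O+])[CH2:1][CH2:4]Cn1/c(=N/N=C/c2ccsc2)scc1-c1ccc(cc1)Cl`.

A: How do I read the drawing?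

B: An arrow in the drawing marks a ligand atom that lends electrons to the metal, and arrows from neighbouring carbons stand for one side-on hold. At the start Co5 bears dimethylphenylphosphine and two carbon monoxide ligands, and the hydride H5 and the alkene of C1 and C4 sit on the same cobalt.

A: Where does the phosphine stand?

B: At the start P3 stands beside H5 on Co5, and at the end it still stands beside H5.

A: And the alkene?

B: The alkene starts turned across the bond from Co5 to H5 and has not fully lined up at the transition state.

A: What kind of step is this?

B: As drawn, the step is an insertion of an alkene into a cobalt-hydrogen bond that gives the linear alkyl.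

A: Which contacts change?

B: C4-H5 forms while Co5-H5 and Co5-C4 turn into an agostic contact. The drawing omits it, but at the end H5 and C4 are still held by Co5, an agostic contact. C1 ends as a methylene on Co5, and C4 ends as a carbon carrying the former H5 and the side arm.

A: Name the method.

B: A neural network potential named OrbMol v2 produced both geometries and energies; OrbMol v2 imitates ωB97M-V/def2-TZVPD, and a small network taught at this level on like steps corrected energies and geometries alike.

A: Now the forecast.

B: The forecaster was given the structures, the type of step, the method and a remark on the start, but no number. The forecaster reasoned that the alkene had to turn before C4 could reach H5, and it counted that cost inside the barrier, as energies started from the unaligned minimum. It judged that the phosphine, a stronger donor than carbon monoxide, enriched the metal and held the alkene more firmly, while the carbonyls kept the hydride fairly acidic and mobile. It expected the phosphine beside H5 and the substituent on C4 to add crowding, although that substituent ended up on the carbon receiving hydrogen, leaving the less hindered C1 on cobalt. From these points it expected a modest barrier. It reasoned that the unsaturated cobalt left behind regained part of the lost stabilisation through an agostic contact from the new carbon-hydrogen bond, and it judged the step close to thermoneutral, perhaps slightly uphill. It pictured a fairly early, three-centred saddle point, with H5 still tied closely to cobalt, the bond to cobalt only modestly stretched and the new bond to carbon still long.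

A: And the calculation?

B: Gas-phase electronic energy is meant, counted from the starting minimum. It gives an 11.6 kcal/mol barrier. The barrier comes from a single starting conformer. The forecast of 11.0 kcal/mol for the barrier proved 0.6 kcal/mol too low.

A: Where does the step end?

B: The end lies 1.6 kcal/mol above the start, which leaves a return barrier of 10.0 kcal/mol. The guess for the end minus the start, 2.0 kcal/mol, turned out 0.4 kcal/mol too high.

A: Take me through the moving hydrogen.

B: At the saddle point C4-H5 is 1.66 Å, after the step 1.17 Å. For C4-H5 at the transition state the guess was 1.68 Å, 0.02 Å too long. At the transition state Co5-H5 is 1.49 Å; it is 1.47 Å before the step and 1.75 Å after the step. For Co5-H5 at the transition state the guess was 1.53 Å, 0.04 Å too long. The angle Co5-H5-C4 measures 83° in the transition structure.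

A: And the carbons on cobalt?

B: Co5-C4 moves from 2.06 Å before the step to 2.09 Å at the saddle and to 2.22 Å after the step. Co5-C1 goes from 2.04 Å at the transition state to 1.96 Å after the step. C4-C1 measures 1.41 Å at the saddle point, against 1.40 Å before the step and 1.50 Å after the step. Co5-C6 reads 1.77 Å at the saddle, against 1.81 Å before the step and 1.76 Å after the step.

A: Which caveats remain?

B: The complex was computed as a singlet at all three points. Forms with the ligands rearranged were not computed. No other reactive group of the molecule was tried. Zero-point energy is left out of the electronic energies, while a hydrogen moves in this step. The calculation did not choose which carbon ends on cobalt; the drawing set it.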